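Here are the bonds we have to make and change, on the board as `CO/[CH:6]=[CH:4]/[CH:8]=[CH2:7].FC(F)[CH:2]=[O:9]>>CO[C@@H:6]1[CH:4]=[CH:8][CH2:7][O:9][C@H:2]1C(F)F`. Two bonds form, C6-C2 and C7-O9. Alongside them, C6-C4 drops to a single bond, C8-C7 drops to a single bond and C2-O9 drops to a single bond, while C4-C8 rises to a double bond.

The step drawn here, read from left to right, is a hetero-Diels-Alder reaction of a diene with a heterodienophile.

Let us read the atoms off the drawing. The methoxy group stands on C6, one end of the chain C6, C4, C8, C7, and C7 is the methylene end. The difluoromethyl group stands on C2, the carbon of the carbon-oxygen double bond, with O9 as its partner. So C6 meets C2 and C7 meets O9, and the product carries a six-membered ring of C6, C4, C8, C7, O9 and C2, with the methoxy and difluoromethyl groups on the neighbouring ring atoms C6 and C2.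

The saddle point in front of us is the exo one, named for the difluoromethyl group, and its reacting atoms form a ring of six atoms. That saddle point and the minima on both sides were optimised at B3LYP-D3(BJ)/def2-SVP. The levels M06-2X/6-31G(d) and ωB97X-D/def2-SVP are single points on those geometries.

So we have questions to put. What does going from the geometry's own level to each of the others do to the barrier? How high is the barrier at each level? And what is the reaction energy at each?

One convention goes on the board now: unless something else is named, barriers are counted from the separated molecules and given in electronic energy, in the gas phase, at B3LYP-D3(BJ)/def2-SVP.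

We take the shifts in turn. From B3LYP-D3(BJ)/def2-SVP to M06-2X/6-31G(d)//B3LYP-D3(BJ)/def2-SVP the barrier, counted from the separated molecules, rises by 1.3 kcal/mol; both barriers are in electronic energy in the gas phase. Now the other single-point level: from B3LYP-D3(BJ)/def2-SVP to ωB97X-D/def2-SVP//B3LYP-D3(BJ)/def2-SVP the barrier, counted from the separated molecules, rises by 4.3 kcal/mol; both barriers are in electronic energy in the gas phase.

We write the barriers themselves beside those shifts, in the same order of levels: on the geometries optimised at B3LYP-D3(BJ)/def2-SVP, the saddle point's and those of the minima on both sides, the barrier in electronic energy above the separated molecules in the gas phase comes to 18.3 kcal/mol at B3LYP-D3(BJ)/def2-SVP, 19.6 kcal/mol at M06-2X/6-31G(d) and 22.6 kcal/mol at ωB97X-D/def2-SVP.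

Now the other end of the path, the product against the reactants. The calculation assigns the step a -26.4 kcal/mol reaction energy at B3LYP-D3(BJ)/def2-SVP in the gas phase, in electronic energy, between the separate, relaxed molecules of the two sides. Single points at the next level give a -34.0 kcal/mol reaction energy at M06-2X/6-31G(d)//B3LYP-D3(BJ)/def2-SVP in the gas phase, in electronic energy, between the separate, relaxed molecules of the two sides. The remaining level gives a -31.5 kcal/mol reaction energy at ωB97X-D/def2-SVP//B3LYP-D3(BJ)/def2-SVP in the gas phase, in electronic energy, between the separate, relaxed molecules of the two sides.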